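`C1CC([NH2+:4][BH3-:8])C1.COC[N:1]=[CH2:6]`

On the left stands a small amine borane. N4 carries the cyclobutyl ring and two hydrogens, one of them H4, and it is bonded to the boron B8, which holds H8 and two further hydrogens. As drawn, N4 bears a formal plus charge and B8 a formal minus charge. The partner is an imine with a bare methylene end: C6 has two hydrogens and a double bond to N1, and N1 carries a methylene group that leads on to a methoxy group.

The reaction as drawn is `C1CC([NH2+:4][BH3-:8])C1.COC[N:1]=[CH2:6]>>C1CC([NH:4][BH2:8])C1.COC[NH:1][CH3:6]`.

The step drawn here, read from left to right, is a transfer of two hydrogens from an amine borane to an imine.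

Two bonds break, H4-N4 and B8-H8. Two bonds form, H4-N1 and H8-C6. C6-N1 drops to a single bond. The hydrogen from nitrogen goes to nitrogen, and the hydrogen from boron goes to carbon.

Two questions matter to anyone planning with this pair. How high is the barrier to this transfer? How far does that number depend on the level chosen? The saddle point and the minima on both sides were optimised at B3LYP-D3(BJ)/def2-SVP, and every other level here is a single point on those structures. Here the level is B3LYP-D3(BJ)/def2-SVP in the gas phase, energies are told in electronic energy and a barrier is measured from the separated molecules, save where something else is named.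

Take the dispersion term first. At B3LYP-D3(BJ)/def2-SVP, in electronic energy, the D3(BJ) dispersion term lowers the barrier, counted from the separated molecules, by 7.8 kcal/mol. Now keep this functional and change the basis set. Going from B3LYP-D3(BJ)/def2-SVP to B3LYP-D3(BJ)/6-31G(d)//B3LYP-D3(BJ)/def2-SVP, in electronic energy in the gas phase, raises the barrier, counted from the separated molecules, by 2.5 kcal/mol. Remove the dispersion term on that basis set as well. Going from B3LYP-D3(BJ)/def2-SVP to B3LYP/6-31G(d)//B3LYP-D3(BJ)/def2-SVP, in electronic energy in the gas phase, raises the barrier, counted from the separated molecules, by 10.3 kcal/mol. Two levels built on another functional remain. Going from B3LYP-D3(BJ)/def2-SVP to M06-2X/6-311+G(d,p)//B3LYP-D3(BJ)/def2-SVP, in electronic energy in the gas phase, raises the barrier, counted from the separated molecules, by 5.7 kcal/mol. Then, for the other basis set, going from B3LYP-D3(BJ)/def2-SVP to M06-2X/def2-TZVP//B3LYP-D3(BJ)/def2-SVP, in electronic energy in the gas phase, raises the barrier, counted from the separated molecules, by 7.0 kcal/mol.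

What, then, are the barriers themselves? The transfer starts with a barrier of 2.8 kcal/mol at B3LYP-D3(BJ)/def2-SVP in the gas phase, in electronic energy, above the separated molecules. Taking the dispersion term away gives a barrier of 10.6 kcal/mol at B3LYP/def2-SVP//B3LYP-D3(BJ)/def2-SVP in the gas phase, in electronic energy, above the separated molecules. The change of basis set brings a barrier of 5.3 kcal/mol at B3LYP-D3(BJ)/6-31G(d)//B3LYP-D3(BJ)/def2-SVP in the gas phase, in electronic energy, above the separated molecules. Taking the dispersion term away on that basis set gives a barrier of 13.1 kcal/mol at B3LYP/6-31G(d)//B3LYP-D3(BJ)/def2-SVP in the gas phase, in electronic energy, above the separated molecules. The other functional gives a barrier of 8.5 kcal/mol at M06-2X/6-311+G(d,p)//B3LYP-D3(BJ)/def2-SVP in the gas phase, in electronic energy, above the separated molecules. Its second basis set gives a barrier of 9.8 kcal/mol at M06-2X/def2-TZVP//B3LYP-D3(BJ)/def2-SVP in the gas phase, in electronic energy, above the separated molecules.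

Now the energy of the whole step, with the levels in the same order. The level of the geometry carries a -32.0 kcal/mol reaction energy at B3LYP-D3(BJ)/def2-SVP in the gas phase, in electronic energy, between the separate, relaxed molecules of the two sides. Next stands a -32.8 kcal/mol reaction energy at B3LYP/def2-SVP//B3LYP-D3(BJ)/def2-SVP in the gas phase, in electronic energy, between the separate, relaxed molecules of the two sides. After it comes a -30.4 kcal/mol reaction energy at B3LYP-D3(BJ)/6-31G(d)//B3LYP-D3(BJ)/def2-SVP in the gas phase, in electronic energy, between the separate, relaxed molecules of the two sides. The calculation then has a -31.2 kcal/mol reaction energy at B3LYP/6-31G(d)//B3LYP-D3(BJ)/def2-SVP in the gas phase, in electronic energy, between the separate, relaxed molecules of the two sides. The other functional brings a -32.5 kcal/mol reaction energy at M06-2X/6-311+G(d,p)//B3LYP-D3(BJ)/def2-SVP in the gas phase, in electronic energy, between the separate, relaxed molecules of the two sides. The sequence ends with a -31.8 kcal/mol reaction energy at M06-2X/def2-TZVP//B3LYP-D3(BJ)/def2-SVP in the gas phase, in electronic energy, between the separate, relaxed molecules of the two sides.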